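Groups on the reacting atoms, read off the drawing `N#C[C:9]1(C#N)[CH2:2][N:1]1c1ccc(-c2ccoc2)cc1>>N#C[C-:9](C#N)[N+:1](c1ccc(-c2ccoc2)cc1)=[CH2:2]`: C9 carries two cyano groups and no hydrogen, C2 is a plain methylene carbon with two hydrogens, and N1 carries an aryl group. As drawn, from left to right, this step is a ring opening of an aziridine to an azomethine ylide.

The reactant, `N#C[C:9]1(C#N)[CH2:2][N:1]1c1ccc(-c2ccoc2)cc1`, is a three-membered ring of one nitrogen and two carbons. Going round it, N1 is bonded to C2, C2 to C9, and C9 back to N1. So each ring atom has two ring bonds, and outside the ring each has the groups named above. The aryl group on N1 is a benzene ring, and at the para position of that benzene ring sits a furan ring, joined through the carbon beta to the furan oxygen. The benzene ring and the furan ring are drawn the same on both sides, and the two cyano groups stay on C9.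

One bond breaks: C9-C2, the ring bond between the two carbons. That opens the three-membered ring. N1-C2 rises to a double bond. The nitrogen keeps its bond to the dicyano carbon, drawn single on both sides.

New in the product, `[CH2:2]=[N+:1](c1ccc(-c2ccoc2)cc1)[C-:9](C#N)C#N`: the methylene end C2 is double-bonded to N1, which bears a formal positive charge, and C9 bears a formal negative charge. Each side is one molecule with the same atoms, neutral overall as drawn.

On geometries from B3LYP-D3(BJ)/def2-SVP throughout: electronic energies in the gas phase, with barriers from the reactant at its lowest located minimum. At B3LYP-D3(BJ)/def2-SVP this step's barrier is 24.1 kcal/mol, at B3LYP-D3(BJ)/def2-TZVP 24.7 kcal/mol: a move by +0.6 kcal/mol. Among the 57 steps of its class computed alike the median move is +0.6 kcal/mol; between 0.0 kcal/mol and +0.6 kcal/mol lie eight of ten: this step lies at the upper edge of that span. A next step of this class computed alike: its barrier at B3LYP-D3(BJ)/def2-SVP plus the class's median, give or take 0.6 kcal/mol, is what to expect at B3LYP-D3(BJ)/def2-TZVP: it held in eight of ten or more of these steps. On this step itself 24.1 kcal/mol with the median added gives 24.7 kcal/mol, 0.0 kcal/mol from the 24.7 kcal/mol at B3LYP-D3(BJ)/def2-TZVP: within that allowance. This step's barrier is better taken from ωB97M-V/def2-TZVP, which on the same geometries gives 32.2 kcal/mol.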